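Take the reaction as drawn and read off what sits at and next to the reacting atoms: `O=[C:2]1[C@H:5]2[CH:8]=[C:4](C(F)(F)F)[C@@H:6]([O:3]1)[C:1](c1cccs1)=[CH:7]2>>O=[C:2]=[O:3].FC(F)(F)[c:4]1[cH:8][cH:5][cH:7][c:1](-c2cccs2)[cH:6]1`. As drawn, from left to right, this step is a retro-Diels-Alder loss of carbon dioxide from the bicyclic adduct of a 2-pyrone and an alkyne. What are you looking at on the left? One bicyclic molecule with two bridgehead carbons, C5 and C6, each carrying one hydrogen. Three bridges join them. One is the lactone unit: C5 is bonded to the carbonyl carbon C2, C2 is bonded to the ring oxygen O3, and O3 is bonded to C6. The second bridge holds the double bond C8-C4: C8 carries a hydrogen and is bonded to C5, while C4 carries the trifluoromethyl group and is bonded to C6. The third holds the double bond C7-C1: C7 carries a hydrogen and is bonded to C5, while C1 carries the thiophene ring and is bonded to C6. Which bonds change? Two bonds break, C5-C2 and C6-O3, and they are the two links between the lactone bridge and the bridgeheads. O3-C2 rises to a double bond, and the fragment that leaves is carbon dioxide, with C2 bearing two doubly bonded oxygens. And what is new in the other product? A benzene ring of six carbons: C5-C8, C5-C7, C4-C6 and C6-C1 gain double-bond character, and C8-C4 and C7-C1 become bonds of that benzene ring. C5 now bears its hydrogen as its one substituent, and C6 bears its hydrogen between C4 and C1, with the two groups meta to each other. Counted from the reactant at its lowest located minimum: electronic energies, gas phase, geometries from B3LYP-D3(BJ)/def2-SVP throughout. The barrier of this step: 16.9 kcal/mol at B3LYP/def2-SVP; 16.7 kcal/mol at B3LYP-D3(BJ)/def2-SVP; the move, -0.2 kcal/mol. Over 357 steps of the class, computed alike, that change has a median of -0.4 kcal/mol; its middle eight tenths run from -0.7 kcal/mol to -0.1 kcal/mol: this step lies inside that span. For a next step of this class computed alike, add the class's median to its barrier at B3LYP/def2-SVP and allow 0.3 kcal/mol either way for the barrier at B3LYP-D3(BJ)/def2-SVP: eight of ten or more of the counted steps lay inside. Taken as it is, this step's barrier at B3LYP/def2-SVP misses the one at B3LYP-D3(BJ)/def2-SVP by 0.2 kcal/mol; adding the median gives 16.5 kcal/mol and leaves 0.2 kcal/mol: within the allowance. This step belongs to the 357 steps counted.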